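The groups around the reacting atoms can be read from the drawing: `O=c1o[cH:7][cH:3][cH:9][cH:5]1.N#C/[CH:2]=[CH:8]/C(F)(F)F>>N#C[C@H:2]1[C@H:5]2C(=O)O[C@H:7]([CH:3]=[CH:9]2)[C@@H:8]1C(F)(F)F`. In the ring partner, C7 is bonded to the ring oxygen and C5 to the carbon of the carbonyl group, with C3 and C9 lying between them. In the alkene, C2 bears the cyano group and C8 bears the trifluoromethyl group. As drawn, from left to right, this step is a Diels-Alder reaction of a 2-pyrone with an alkene. Two bonds form, C5-C2 and C7-C8. C9-C3 rises to a double bond, and C2-C8 drops to a single bond.

From these structures one would expect the ring to be a poor diene. The forecaster reasoned that the ring oxygen would donate into the ring and the carbonyl group would withdraw from it. The forecaster thought that both groups on the alkene would withdraw electrons. It reasoned that the ring would have to surrender part of its stabilization, and it expected a barrier above that of a simple open-chain diene. The forecaster inferred a value for the barrier from this balance. The ring oxygen should raise the electron density at C5. The forecaster mistakenly thought that the cyano group would make C2 the more electrophilic alkene carbon, whereas a cyano group has that effect on the far carbon, here C8. The forecaster concluded that C5-C2 would form earlier and that C7-C8 would lag. The trifluoromethyl group on C8 and the oxygen next to C7 should further delay C7-C8. The forecaster judged that both bonds would develop in one transition state with no intermediate, and it expected that transition state to be central.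

Unless the sentence names something else, read every energy as electronic energy at B3LYP-D3(BJ)/def2-SVP in the gas phase and every barrier as measured from the complex of the two partners. By bond order is meant the Wiberg bond order in the IAO basis.

For C5-C2 and C7-C8, 27% of the way along the stretch of the path in which the bonds change, the electronic energy at B3LYP-D3(BJ)/def2-SVP in the gas phase lies 17.7 kcal/mol above the complex of the two partners; C5-C2 measures 2.56 Å (bond order 0.12), C7-C8 measures 2.37 Å (0.16). Where does the transition state lie on this stretch? 50% of the stretch of the path in which the bonds change lies before the transition state. The blind forecast that the transition state would be central holds: at the transition state the two forming bonds stand, on average, at 40% of their change in bond order; under 40% counts as early and over 60% as late, so it is central; the per cent of the stretch measures something else, the place on the way.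

How high is the climb to it? The calculation gives a barrier of 25.7 kcal/mol at ωB97M-V/def2-TZVP//B3LYP-D3(BJ)/def2-SVP in the gas phase, in electronic energy, above the complex of the two partners. Beside it stands a barrier of 22.8 kcal/mol at B3LYP-D3(BJ)/def2-SVP in the gas phase, in electronic energy, above the complex of the two partners. The blind forecast of 22.0 kcal/mol for the barrier in electronic energy above the complex of the two partners at B3LYP-D3(BJ)/def2-SVP in the gas phase lies 0.8 kcal/mol under the calculated value and counts as a hit.

As for the course of the path, the blind forecast that the path would run in one stage holds: the path runs in one stage. Concerning the sequence, the forecast that C5-C2 would change before C7-C8 along the path is one that the numbers lean against: they put C7-C8 ahead, though not by enough on every measure for a firm call.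

Again for C5-C2 and C7-C8, 99% of the way along the stretch of the path in which the bonds change, the electronic energy at B3LYP-D3(BJ)/def2-SVP in the gas phase lies 7.2 kcal/mol below the complex of the two partners; C5-C2 measures 1.74 Å (bond order 0.86), C7-C8 measures 1.60 Å (0.93). At 99% of that stretch the path is not yet at its end: the energy there lies 9.0 kcal/mol above the minimum at the product end of the path. The step has a reaction energy of -16.2 kcal/mol at B3LYP-D3(BJ)/def2-SVP in the gas phase, in electronic energy, between the minima at the two ends of the path. B3LYP-D3(BJ)/def2-SVP puts this step's reaction energy too high: on the same geometries ωB97M-V/def2-TZVP gives -23.4 kcal/mol.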